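On the sulfine `N#CC[C:1](CC#N)=[S+:6][O-:8]` the carbon C1 bears two cyanomethyl groups, and each cyano group is joined to C1 through one methylene group. C1 is double-bonded to S6, which carries a formal positive charge, and S6 is bonded to O8, which carries a formal negative charge. The alkyne `[CH:3]#[C:9]Cc1ncco1` has a terminal carbon, C3, that holds one hydrogen; its other carbon, C9, carries a methylene group, and that methylene group is joined to an oxazole ring at the ring carbon between oxygen and nitrogen. The cyano groups and the oxazole ring stand outside the bonds that change as drawn. The reaction as drawn is `N#CC[C:1](CC#N)=[S+:6][O-:8].c1coc(C[C:9]#[CH:3])n1>>N#CC[C:1]1(CC#N)[S:6][O:8][C:9](Cc2ncco2)=[CH:3]1`. As drawn, from left to right, this step is a 1,3-dipolar cycloaddition of a sulfine (a thiocarbonyl oxide) to an alkyne.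

Two bonds form, C1-C3 and O8-C9. C1-S6 drops to a single bond. C3-C9, a triple bond in the alkyne, is drawn as a double bond in the product. The product carries a five-membered ring in which sulfur and oxygen are bonded to each other. In it C1 holds both cyanomethyl groups, C9 holds the methylene group that leads to the oxazole ring, and C3 keeps its hydrogen. The formal charges on S6 and O8 are gone in the product as drawn.

The path is now followed from the reactant end. Barriers are counted from the complex of the two partners; unless something else is named they are given in electronic energy, in the gas phase, at B3LYP-D3(BJ)/def2-SVP. The bond orders are of Wiberg's kind, in the IAO basis and the charges are IAO charges. The atoms to look at along the path are the pairs C1 and C3, and O8 and C9. 1% into the stretch of the path in which the bonds change, the electronic energy at B3LYP-D3(BJ)/def2-SVP in the gas phase stands at 10.9 kcal/mol above the complex of the two partners; C1-C3 is 2.59 Å long (bond order 0.06), O8-C9 is 2.61 Å long (0.05).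

Where does the transition state lie? The transition state lies at 37% of the stretch of the path in which the bonds change, and judged by how far the bond changes have come, the transition state is early. At the transition state the reacting atoms form a ring of five atoms: C1, S6, O8, C9 and C3. How long are C1-C3 and O8-C9 at this point? 37% into the stretch of the path in which the bonds change, the electronic energy at B3LYP-D3(BJ)/def2-SVP in the gas phase stands at 20.4 kcal/mol above the complex of the two partners; C1-C3 is 2.15 Å long (bond order 0.38), O8-C9 is 2.24 Å long (0.26). How high is the climb? The climb comes out as a barrier in electronic energy above the complex of the two partners at B3LYP-D3(BJ)/def2-SVP in the gas phase that comes to 20.4 kcal/mol. Beside it stands a barrier in electronic energy above the complex of the two partners at ωB97M-V/def2-TZVP//B3LYP-D3(BJ)/def2-SVP in the gas phase that comes to 27.3 kcal/mol. The path runs in one stage.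

Toward the close of the stretch, the atoms to look at are still C1 and C3, and O8 and C9. 97% into the stretch of the path in which the bonds change, the electronic energy at B3LYP-D3(BJ)/def2-SVP in the gas phase stands at 38.5 kcal/mol below the complex of the two partners; C1-C3 is 1.58 Å long (bond order 0.97), O8-C9 is 1.45 Å long (0.98). At 97% of that stretch the path is not yet at its end: the energy there lies 16.3 kcal/mol above the minimum at the product end of the path. The step as a whole has a -54.8 kcal/mol reaction energy in electronic energy between the minima at the two ends of the path at B3LYP-D3(BJ)/def2-SVP in the gas phase. Oxidised sulfur needs a larger basis than def2-SVP. B3LYP-D3(BJ)/def2-SVP puts this step's reaction energy too low: on the same geometries ωB97M-V/def2-TZVP gives -47.7 kcal/mol.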